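`C[Si:9](C)(C)[C:1](c1ccco1)=[O:6]`

Good morning, everyone; keep your eyes on one carbon, C1, in the structure on the left. What sits on it? A trimethylsilyl group, through Si9; a furan ring, through the ring carbon next to the ring oxygen; and O6, joined by a double bond. Here is the step as drawn: `C[Si:9](C)(C)[C:1](c1ccco1)=[O:6]>>C[Si:9](C)(C)[O:6][C:1]c1ccco1`. The step drawn here, read from left to right, is a 1,2-shift of silicon from carbon to oxygen in an acylsilane. Now count with me on the left-hand side. Si9 bears three methyl groups and C1, so you have four single bonds at silicon. O6 has one neighbour, C1. C1 has three neighbours, and all four of its bond lines are used: one to silicon, one to the furan ring, two to oxygen. The furan ring is five-membered, with four carbons and one oxygen. You will find no formal charge on either side. Which bonds change? Three of them. Si9-O6 forms. Si9-C1 breaks. C1-O6 drops to a single bond. Does anything change in the furan ring? No: you see it drawn the same on both sides, and the same goes for the three methyl groups on silicon. And what is new on the right? The new silicon-oxygen bond gives O6 two neighbours, Si9 and C1, while C1 now bears only O6 and the furan ring, which makes it a carbene centre as drawn. Barriers from the reactant at its lowest located minimum, in electronic energy, in the gas phase, on geometries optimised at B3LYP-D3(BJ)/def2-SVP. The barrier of this step: 30.0 kcal/mol at M06-2X/def2-TZVP; 29.7 kcal/mol at ωB97M-V/def2-TZVP; the move, -0.3 kcal/mol. In its class, 77 steps computed alike, the same change comes to -0.2 kcal/mol in the median and to between -0.4 kcal/mol and 0.0 kcal/mol in eight of ten: this step lies inside that span. The class's median move, -0.2 kcal/mol, is small: what counts on a next step of this class computed alike is the allowance: the barrier at M06-2X/def2-TZVP with the median added came within 0.2 kcal/mol of the barrier at ωB97M-V/def2-TZVP in eight of ten or more of these steps. For this step too the sum came within the allowance: 29.8 kcal/mol, 0.1 kcal/mol from its barrier at ωB97M-V/def2-TZVP; with nothing added the two barriers lie 0.3 kcal/mol apart; this step is itself among the 77 steps counted.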